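Start with the groups, and read them off the drawing: `FC(F)(F)[C:8]1=[CH:1][CH2:9]C[CH2:7]1>>FC(F)(F)[C:8]1=[CH:7]C[CH:9]=[CH:1]1.[H][H]`. A trifluoromethyl group sits on C8, one of the two carbons of the ring double bond, and C1, the other carbon of that double bond, carries one hydrogen.

The step drawn here, read from left to right, is a loss of dihydrogen from a five-membered ring (a 1,4-elimination across the ring).

What sits at the carbons that give up hydrogen? C9 and C7 are both methylene carbons: C9 carries H9 and one further hydrogen, and C7 carries H7 and one further hydrogen. C9 is bonded to C1, the carbon with the hydrogen. C7 is bonded to C8, the carbon with the trifluoromethyl group. Count round the ring of `FC(F)(F)[C:8]1=[CH:1][CH2:9]C[CH2:7]1` and you meet five atoms: C8, C1, C9, a methylene carbon with no label, and C7. Where does that unlabelled carbon stand? Between C9 and C7, bonded to both.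

Now follow the ring from C7 through C8 and C1 to C9. You pass four carbons, and the drawn double bond lies in the middle of that chain, between C8 and C1.

Which bonds break? Two of them: H9-C9 and C7-H7. Which bond forms? One: H9-H7, and that bond is the whole of the second product, `[H][H]`. And in the chain of four carbons? C9-C1 rises to a double bond, C8-C7 rises to a double bond, and C1-C8 drops to a single bond.

What do the atoms bear in `FC(F)(F)[C:8]1=[CH:7]C[CH:9]=[CH:1]1`? C9 and C7 each bear one hydrogen, C1 keeps its one hydrogen, C8 keeps the trifluoromethyl group, and the ring now carries two double bonds.

Both barriers count from the reactant at its lowest located minimum, at B3LYP-D3(BJ)/def2-SVP in the gas phase, with geometries and harmonic frequencies of that level; in this class one molecule passes through the saddle point. The energy that vibrations keep at absolute zero, the zero-point energy, differs between starting point and saddle point: that difference is added. This reaction's barrier: 62.2 kcal/mol in electronic energy, 57.1 kcal/mol with zero-point energy; the correction is -5.1 kcal/mol. In the 159 reactions counted for this class the median correction is -4.6 kcal/mol, four in five from -5.1 kcal/mol to -4.5 kcal/mol. A margin of 0.5 kcal/mol around the electronic barrier less 4.6 kcal/mol took in at least four in five of these reactions: keep it for a further reaction. Here: 62.2 kcal/mol less 4.6 kcal/mol leaves 57.6 kcal/mol, against 57.1 kcal/mol computed: 0.5 kcal/mol apart, inside the margin.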